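I start with the fork. The starting structures are the same every time: the chlorinated diene `Cl[C:6]1=[CH:1]CC[CH:9]=[CH:4]1` and the nitroalkene `O=[N+]([O-])[CH:2]=[CH2:7]`. Chlorine sits on C6. The nitro group sits on C2, and C7 is the methylene end. The diene ends are C1 and C9.

Two ways to pair the ends. On the two meta paths, C1-C2 forms and C9-C7 forms. On the two para paths, C1-C7 forms and C9-C2 forms. Everything else is shared. C6-C4 rises to a double bond. C1-C6 drops to a single bond, and the partner bond of the diene does likewise. The double bond of the nitroalkene becomes single. The reacting atoms form a ring of six atoms at each transition state. Each pairing comes in an endo and an exo version. That gives four paths: exo meta, endo para, endo meta, exo para. A drawn example is the exo meta one, `Cl[C:6]1=[CH:1]CC[CH:9]=[CH:4]1.O=[N+]([O-])[CH:2]=[CH2:7]>>O=[N+]([O-])[C@H:2]1[C@H:1]2CC[C@H:9]([CH:4]=[C:6]2Cl)[CH2:7]1`.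

My questions. How far have the new bonds come at each transition state? Which of the two new bonds is further along? How high is each barrier from the common zero? How do the products compare?

I take the bonds before the energies. A note on terms: the bond orders are of Wiberg's kind, in the IAO basis and the charges are IAO charges, at B3LYP-D3(BJ)/def2-SVP. I go through the paths in turn. For exo meta, on average the two forming bonds stand at 34% of their change in bond order at the transition state of the exo meta path. For endo para, on average the two forming bonds stand at 32% of their change in bond order at the transition state of the endo para path. For endo meta, on average the two forming bonds stand at 32% of their change in bond order at the transition state of the endo meta path. For exo para, on average the two forming bonds stand at 34% of their change in bond order at the transition state of the exo para path. As for the position along the way, the transition state is early in all four paths.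

Now the two new bonds against each other. On the para side, at the transition state of the endo para path, C9-C2 is less advanced than C1-C7. Likewise, C1-C7 is further along than C9-C2 at the transition state of the exo para path. Across the four, the calculation ranks them in rising order of the synchronicity at the transition state: the exo para path, 0.66, and the endo para path, 0.71, about the same; the endo meta path, 0.80, and the exo meta path, 0.80, about the same.

Where does the charge sit on the methylene end? The exo meta saddle point has a charge of -0.27 e on C7 at the transition state of the exo meta path, and the endo para one has a charge of -0.25 e on C7 at the transition state of the endo para path.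

Now the energies. The convention: barriers are counted from the separated molecules; unless something else is named they are given in electronic energy, in the gas phase, at ωB97M-V/def2-TZVP//B3LYP-D3(BJ)/def2-SVP. The exo meta path has a barrier of 16.6 kcal/mol in electronic energy above the separated molecules at ωB97M-V/def2-TZVP//B3LYP-D3(BJ)/def2-SVP in the gas phase on the exo meta path. The endo para path has a barrier of 14.5 kcal/mol in electronic energy above the separated molecules at ωB97M-V/def2-TZVP//B3LYP-D3(BJ)/def2-SVP in the gas phase on the endo para path. The endo meta path shows a barrier of 15.9 kcal/mol in electronic energy above the separated molecules at ωB97M-V/def2-TZVP//B3LYP-D3(BJ)/def2-SVP in the gas phase on the endo meta path. The exo para path comes to a barrier of 15.3 kcal/mol in electronic energy above the separated molecules at ωB97M-V/def2-TZVP//B3LYP-D3(BJ)/def2-SVP in the gas phase on the exo para path. The four barriers span a range of 2.1 kcal/mol between the lowest and the highest value of the barrier in electronic energy above the separated molecules at ωB97M-V/def2-TZVP//B3LYP-D3(BJ)/def2-SVP in the gas phase in the series.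

Side by side next. For the change of pairing within endo, going from the endo para path to the endo meta path raises the barrier in electronic energy above the separated molecules at ωB97M-V/def2-TZVP//B3LYP-D3(BJ)/def2-SVP in the gas phase by 1.4 kcal/mol, from 14.5 kcal/mol to 15.9 kcal/mol. Within exo, the barrier in electronic energy above the separated molecules at ωB97M-V/def2-TZVP//B3LYP-D3(BJ)/def2-SVP in the gas phase on the exo para path, 15.3 kcal/mol, is lower than that on the exo meta path, 16.6 kcal/mol. Across the two kinds, the barrier in electronic energy above the separated molecules at ωB97M-V/def2-TZVP//B3LYP-D3(BJ)/def2-SVP in the gas phase on the exo para path, 15.3 kcal/mol, and that on the endo meta path, 15.9 kcal/mol, are about the same.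

The products come next. The computed list runs in rising order of the reaction energy in electronic energy between the separate, relaxed molecules of the two sides at ωB97M-V/def2-TZVP//B3LYP-D3(BJ)/def2-SVP in the gas phase: the exo para path, -43.9 kcal/mol, and the endo para path, -43.5 kcal/mol, and the exo meta path, -43.3 kcal/mol, and the endo meta path, -42.9 kcal/mol, about the same.

That leaves the two para paths. Computed, the barrier in electronic energy above the separated molecules at ωB97M-V/def2-TZVP//B3LYP-D3(BJ)/def2-SVP in the gas phase of the exo para path and that of the endo para path lie 0.8 kcal/mol apart, which counts as about the same. My verdict step: the endo para path and the exo para path lie too close to name a winner.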